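Two bonds have to break in `C=[C:4]1[O:3][C:5](=O)[C@:2]1(C)CC#N>>C=[C:4]=[O:3].C[C:2](CC#N)=[C:5]=O`, C2-C4 and C5-O3. The step drawn here, read from left to right, is a [2+2] cycloreversion of a 4-alkylidene beta-lactone to two ketenes. The reactant `C=[C:4]1[O:3][C:5](=O)[C@:2]1(C)CC#N` is one molecule built on a four-membered ring. That ring runs from C2 to C4, on to O3, on to C5 and back to C2. C4 carries a methylene group through an exocyclic double bond, C5 carries the carbonyl oxygen, and C2, the drawn stereocentre, carries a methyl group and a cyanomethyl group. C5-O3 is the ester link of the lactone, and C2-C4 is the carbon-carbon bond on the opposite edge of the ring. The product side holds two separate open-chain molecules. One is the ketene `C=[C:4]=[O:3]`, which holds C4, O3 and the methylene carbon. The other is the ketene `C[C:2](CC#N)=[C:5]=O`, which holds C2, C5 and the carbonyl oxygen, with the methyl and cyanomethyl groups on C2. No pair of atoms that stood apart in the reactant is joined on the product side. What is new there lies in two ring bonds: C2-C5 rises to a double bond, and O3-C4 rises to a double bond. C2 carries no stereo mark in the product. Electronic energies in the gas phase are used throughout; only the level of the energy changes: the geometries are those of B3LYP-D3(BJ)/def2-SVP; by reaction energy is meant the difference between the separate, relaxed molecules of the two sides. The reaction energy of this step is 30.7 kcal/mol at B3LYP-D3(BJ)/def2-SVP, 24.4 kcal/mol at B3LYP-D3(BJ)/def2-TZVP: the reaction energy shifts by -6.3 kcal/mol. Over 54 counted steps of this class, the shift has a median of -6.3 kcal/mol, eight of ten from -7.4 kcal/mol to -6.0 kcal/mol; this step is among those counted and lies inside that span. As to a further step of the class, the class's rule gives its reaction energy at B3LYP-D3(BJ)/def2-TZVP as the one at B3LYP-D3(BJ)/def2-SVP less 6.3 kcal/mol, allowing 1.1 kcal/mol, as far as that span reaches from the median; that margin is on the change of level alone. Worked on this step, 30.7 kcal/mol less 6.3 kcal/mol makes 24.4 kcal/mol: the value at B3LYP-D3(BJ)/def2-TZVP, to the tenth. With the geometries unchanged, a better level, ωB97M-V/def2-TZVP, gives this step a reaction energy of +31.3 kcal/mol.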